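In `FC(F)(F)C[C@:4]1([F:7])[N:9]=[N:1]1>>FC(F)(F)C[C:4][F:7].[N:9]#[N:1]`, C4-N9 and C4-N1 have to break: what does that leave on each side, and which bond is new?

As drawn, from left to right, this step is a loss of dinitrogen from a diazirine to a carbene.

Let us take the left side slowly. The reactant is a three-membered ring of one carbon and two nitrogens, with a double bond between the two nitrogens. The bonds C4-N9 and C4-N1 are the two that are gone on the product side, and both of them belong to the one carbon, C4. No bond joins a pair of atoms that stood unbonded on the left. N9-N1 stays between the same two atoms and rises to a triple bond, and those two atoms are now a molecule of their own, dinitrogen. At C4 sits the fluorine F7, and beside it a methylene group that carries a trifluoromethyl group. On the product side, C4 is the carbene carbon, with neither nitrogen attached, at the end of a chain of three carbons. Neither side of the drawing shows a formal charge.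

Both reaction energies are taken between the separate, relaxed molecules of the two sides, the reactant side's energy being taken off the product side's; the geometries, the harmonic frequencies and the energies all come from one level, B3LYP-D3(BJ)/def2-SVP in the gas phase; the class is one in which one molecule becomes two. This step's reaction energy: 14.2 kcal/mol in electronic energy, 9.7 kcal/mol with zero-point energy; the correction is -4.5 kcal/mol. Splitting one molecule into two turns some vibrations into free motion; each vibration holds zero-point energy even at absolute zero, and the product side carries less of that energy. Whatever the class, over 8,144 computed steps in which one molecule becomes two, the largest with 24 non-hydrogen atoms, the correction has a median of -3.8 kcal/mol, and four in five lie between -5.0 kcal/mol and -2.4 kcal/mol; a step of an unknown class can go by this: take 3.8 kcal/mol off its electronic reaction energy, give or take 1.4 kcal/mol. The 107 steps counted for this class have their median correction at -4.1 kcal/mol, and four in five of the corrections lie between -4.4 kcal/mol and -3.2 kcal/mol; this step's own correction lies under that range. To estimate the reaction energy with zero-point energy of a further step of this class, take 4.1 kcal/mol off its electronic reaction energy and allow 0.9 kcal/mol (how far that range reaches from its median); neither margin says how accurate a reaction energy is at this level: each measures the spread of the correction. This step by the coarser rule: 10.4 kcal/mol, against 9.7 kcal/mol from the calculation, a gap of 0.7 kcal/mol, inside that rule's margin of 1.4 kcal/mol. Worked with the class's median, 14.2 kcal/mol less 4.1 kcal/mol comes to 10.1 kcal/mol, 0.4 kcal/mol from the computed 9.7 kcal/mol, inside the class's margin of 0.9 kcal/mol; the nearer estimate is the class's; since the class's margin is the longer side of the class's range, a step beyond the end nearer the median can still lie inside that margin. This step's electronic reaction energy is better taken from ωB97M-V/def2-TZVP, which on the same geometries gives +7.4 kcal/mol.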